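Student: How high is the barrier for the step `c1(ccc(cc1)-c1[c:7]([CH2:6])nc(-c2cscc2)o1)F.O(C([CH:1]=[CH2:3])=O)C>>COC(=O)[CH:1][CH2:3][CH2:6][c:7]1c(-c2ccc(F)cc2)oc(n1)-c1ccsc1`, and how long is C6-C3 at its transition state?

Tutor: The forecaster reasoned that the unpaired electron on C6 should be shared with the ring beside it, and partly with the aryl system beyond. It reasoned that this stabilisation would be lost on addition, so the radical should be less reactive than a simple alkyl radical. The step was expected to be only moderately exothermic. The forecaster judged the ring nitrogen and oxygen to make the ring somewhat electron-poor, so the radical should have little nucleophilic character to use on the electron-poor alkene. It expected the ester group to give modest polar help. The thienyl and fluorophenyl groups should have only small electronic effects, the forecaster assumed, since they would be remote, but that premise is mistaken for the fluorophenyl group, which sits on the ring carbon next to C7 and is conjugated with the radical centre.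

The forecaster pictured the acrylate lying against the large ring surface of the substrate, held by weak contacts. It reasoned that part of this binding would be lost at the more tightly directed transition state, which would raise the barrier counted from that arrangement. The forecaster expected a transition state a little later than for a reactive alkyl radical. It should be early in character all the same. The forecaster concluded that the forming bond between C6 and C3 should remain long.

Now the drawing itself. C6 is the methylene carbon on C7 of the five-membered ring, C3 is the terminal alkene carbon of the methyl acrylate, and C1 is the alkene carbon that bears the ester group. As drawn, C6-C3 forms and C3-C1 turns into a single bond, and the product carries its unpaired electron on C1.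

The drawing shows an attack of a carbon radical on an alkene that bears an acceptor group.

Now the energies. Counting starts at the partners' complex, with gas-phase electronic energy. The neural network potential OrbMol v2 yielded energies and geometries.

The calculation returns a reaction energy that comes to -14.4 kcal/mol from the first minimum to the last. For the climb, it gives a barrier that comes to 9.8 kcal/mol. The blind forecast of 11.0 kcal/mol for the barrier ended up 1.2 kcal/mol too high. One conformer and arrangement of the partners was followed, and a lower one is not ruled out.

Now the geometry. The alkene bond of the methyl acrylate shows C3-C1 at 1.32 Å at the reactant end of the path, C3-C1 at 1.36 Å at the saddle and C3-C1 at 1.48 Å at the product end. The bond that ties C6 to the ring has a C7-C6 distance of 1.38 Å at the start of the path, C7-C6 at 1.42 Å at the transition state and C7-C6 at 1.49 Å at the path's product end. The new bond comes out with a C6-C3 separation of 1.55 Å at the path's product end, beside a C6-C3 separation of 2.16 Å at the transition state. The forecast of 2.27 Å for C6-C3 ended up 0.11 Å too long. The potential stands in for ωB97M-V/def2-TZVPD.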